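Read off the drawing `C1CC[CH:3]=[N+:2]([O-:4])C1.C/[CH:6]=[N:8]/C>>C[C@H:6]1[C@@H:3]2CCCC[N:2]2[O:4][N:8]1C`, C3 in the six-membered ring carries one hydrogen and a ring methylene group and is doubly bonded to N2, which bears a positive formal charge, the negatively charged O4 and another ring methylene group. In the other molecule, C6 carries a methyl group and one hydrogen, and N8 carries a methyl group. C3-C6 forms, O4-N8 forms, C3-N2 drops to a single bond, and C6-N8 drops to a single bond. A new five-membered ring of C3, N2, O4, N8 and C6 closes, fused to the six-membered ring. The step drawn here, read from left to right, is a 1,3-dipolar cycloaddition of a nitrone to an imine. This way round is one of two ways in which these two partners could add; calculation alone does not settle which way such partners take in an experiment. The saddle point of this path has the exo shape. How high does it lie? Which kind of energy does a quoted barrier belong to, and from which starting point is it counted?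

Throughout, unless something else is named, an energy here is an electronic energy at ωB97M-V/def2-TZVP on geometries from B3LYP-D3(BJ)/def2-SVP in the gas phase and a barrier is counted from the separated molecules. The bare electronic energy of the saddle point comes out as a barrier of 25.9 kcal/mol above the separated molecules, in electronic energy at ωB97M-V/def2-TZVP//B3LYP-D3(BJ)/def2-SVP in the gas phase. Vibrations enter next. With zero-point energy, the figure is a barrier of 27.7 kcal/mol above the separated molecules, in electronic energy with zero-point energy at ωB97M-V/def2-TZVP//B3LYP-D3(BJ)/def2-SVP in the gas phase. Enthalpy stands at a barrier of 26.8 kcal/mol above the separated molecules, in enthalpy at ωB97M-V/def2-TZVP//B3LYP-D3(BJ)/def2-SVP in the gas phase. The harmonic free energy comes to a barrier of 41.1 kcal/mol above the separated molecules, in free energy (harmonic, 1 atm) at ωB97M-V/def2-TZVP//B3LYP-D3(BJ)/def2-SVP in the gas phase. In the treatment of low modes after Grimme, the entropy of each vibration lies between that of a harmonic oscillator and that of a free rotor, the softer the vibration the closer to the rotor, while zero-point energy and enthalpy stay harmonic. That treatment yields a barrier of 41.4 kcal/mol above the separated molecules, in free energy (low modes after Grimme, 1 atm) at ωB97M-V/def2-TZVP//B3LYP-D3(BJ)/def2-SVP in the gas phase. The standard state remains. The harmonic figure becomes a barrier of 39.2 kcal/mol above the separated molecules, in free energy (harmonic, 1 M) at ωB97M-V/def2-TZVP//B3LYP-D3(BJ)/def2-SVP in the gas phase. Its counterpart is a barrier of 39.5 kcal/mol above the separated molecules, in free energy (low modes after Grimme, 1 M) at ωB97M-V/def2-TZVP//B3LYP-D3(BJ)/def2-SVP in the gas phase.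

All of these figures count from the separated molecules. The two partners also form a complex, and the minimum of that complex is a starting point of its own. The saddle point then stands at a barrier of 32.8 kcal/mol above the complex of the two partners, in electronic energy at ωB97M-V/def2-TZVP//B3LYP-D3(BJ)/def2-SVP in the gas phase. The free energy gives a barrier of 37.2 kcal/mol above the complex of the two partners, in free energy (harmonic, 1 M) at ωB97M-V/def2-TZVP//B3LYP-D3(BJ)/def2-SVP in the gas phase. With the low modes treated after Grimme, the figure is a barrier of 35.7 kcal/mol above the complex of the two partners, in free energy (low modes after Grimme, 1 M) at ωB97M-V/def2-TZVP//B3LYP-D3(BJ)/def2-SVP in the gas phase. How far apart do the two starting points lie? Counted from the complex of the two partners the barrier in electronic energy at B3LYP-D3(BJ)/def2-SVP in the gas phase is 9.8 kcal/mol higher than counted from the separated molecules. The depth of the complex is no sharp number here: in a double-zeta basis close partners borrow each other's basis functions, and that lowers both the complex and the transition state by a few kcal/mol against the separated molecules.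

Where does the step lead? The step ends with a reaction energy that comes to 13.9 kcal/mol between the minima at the two ends of the path, in electronic energy at B3LYP-D3(BJ)/def2-SVP in the gas phase. The calculation also returns a reaction energy that comes to 7.9 kcal/mol between the minima at the two ends of the path, in electronic energy at ωB97M-V/def2-TZVP//B3LYP-D3(BJ)/def2-SVP in the gas phase.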